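`CC(=O)C(=O)[C:11]#[C:7][N:1](C)C>>CC(=O)C(=O)[C:11]1=[C-:7][N+:1]1(C)C` is the first reaction I look at. `C=[N:2][CH3:4].C/[N:9]=[CH:3]/O>>C=[N:2][CH:3](O)[N:9](C)[CH3:4]` is the second reaction. Do their barriers keep their order and their distance from each other on the whole way from electronic energy to free energy?

I hold that question and read the structures. I begin with the first reaction. One molecule goes in, `CC(=O)C(=O)[C:11]#[C:7][N:1](C)C`. Its centre is an alkyne: C11 and C7 are joined by a triple bond. C7 bears the dimethylamino group, whose nitrogen is N1. C11 bears a chain of two carbonyl groups side by side, and the outer one ends in a methyl group. What changes? N1-C11 forms. N1 is already bonded to C7, and C7 is bonded to C11. The new bond closes a ring. The product is `CC(=O)C(=O)[C:11]1=[C-:7][N+:1]1(C)C`. Its ring counts three atoms: N1, C7 and C11. The triple bond between C11 and C7 is now drawn as a double bond. N1 has four bonds and carries a formal positive charge. C7 carries a formal negative charge. I find no bond that breaks. The two carbonyl groups and all the methyl groups come through untouched. At the saddle point the reacting atoms form a ring of three atoms.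

Now the second reaction. Two molecules go in. `C=[N:2][CH3:4]` is an imine: N2 is doubly bonded to a methylene group and bears the methyl group C4. `C/[N:9]=[CH:3]/O` is built on a carbon-nitrogen double bond too. Its N9 bears a methyl group, and its C3 bears a hydrogen and a hydroxyl group. I go through the changes one by one. C3-N2 forms. N9-C4 forms. C4-N2 breaks. C3-N9 drops to a single bond. I read that as a move: the methyl group C4 leaves N2 and goes to N9, while N2 takes hold of C3. The product is `C=[N:2][CH:3](O)[N:9](C)[CH3:4]`. C3 now has four single bonds, to N2, to N9, to the hydroxyl oxygen and to its hydrogen. N9 now bears two methyl groups. N2 keeps its double bond to the methylene group. I see no formal charge and no ring in this product. At the saddle point the reacting atoms N2, C3, N9 and C4 form a ring of four atoms.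

Where are the two alike? Each makes a new carbon-nitrogen bond. Each has a multiple bond that is drawn one order down at the end. Each ends with a nitrogen that bears two methyl groups. Where do they part? One product is a ring with two formal charges, the other an open chain with none. One molecule bears carbonyl groups, the other side has a hydroxyl group. One reaction moves a methyl group, the other moves nothing from atom to atom. That is a long list of differences, and I keep all of it in mind.

On the count of molecules and on hydrogen, two molecules go into the second reaction, one into the first reaction; in neither is a hydrogen among the atoms whose bonds form or break.

Now I need energies. The first reaction's barriers are counted from the minimum at the reactant end of the path, the second's from the separated molecules; all stand at ωB97M-V/def2-TZVP on geometries from B3LYP-D3(BJ)/def2-SVP in the gas phase. Zero-point and thermal terms come from the frequencies at B3LYP-D3(BJ)/def2-SVP, at 298.15 K. For the first reaction, in kcal/mol: 74.4 in electronic energy, 72.3 with zero-point energy, 71.9 as an enthalpy, 73.9 as a free energy (harmonic, 1 atm), 73.2 as a free energy (low modes after Grimme, 1 M). From electronic energy to free energy, the second reaction's barrier in kcal/mol reads 73.7, 74.0 (zero-point energy added), 73.1 (enthalpy), 86.4 (free energy, harmonic, 1 atm), 84.6 (free energy, low modes after Grimme, 1 M).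

I take the steps in turn. What does zero-point energy do to each barrier? In the calculation, adding zero-point energy moves the first reaction's barrier by -2.1 kcal/mol and the second reaction's by +0.3 kcal/mol: the first reaction's step is the lower by 2.4 kcal/mol. Which step stands out in each reaction? Here the largest single step in size is zero-point energy in the first reaction, -2.1 kcal/mol, and the entropy term in the second, +13.3 kcal/mol. What happens between enthalpy and free energy? The computed terms say that going from enthalpy to free energy (harmonic, 1 atm) moves the second reaction's barrier by +13.3 kcal/mol and the first reaction's by +2.0 kcal/mol: the second reaction's step is the higher by 11.3 kcal/mol. The standard state is next. From 1 atm to 1 M: the second reaction's free-energy barrier, in which two molecules become one saddle point, falls by 1.9 kcal/mol at 298.15 K (RT ln 24.46); the first reaction's, in which one species goes in, stays as it is. Now I return to my opening question, and the answer is that the two barriers, within 1.0 kcal/mol of each other in electronic energy, lie 11.4 kcal/mol apart in free energy (low modes after Grimme, 1 M), the second reaction's the higher. Is this one pair on its own? Among many computed pairs, the step from enthalpy to free energy is the higher for the reaction from two molecules, as in 100 of 100 pairs of this kind. At the saddle point the two partners are one structure: what were free motions of two whole molecules are vibrations of one; that costs entropy, and so free energy at 298.15 K.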